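`FC(F)(F)[C:5]([CH:9]=[CH2:3])=[O:1].CCO[CH:2]=[CH2:4]>>CCO[C@H:2]1[CH2:3][CH:9]=[C:5](C(F)(F)F)[O:1][CH2:4]1`

`[CH2:3]=[CH:9][CH:5]=[O:1].CCO[CH:2]=[CH2:4]>>CCO[C@H:2]1[CH2:3][CH:9]=[CH:5][O:1][CH2:4]1`

The two reactions drawn here belong to one class: read from left to right, each is a hetero-Diels-Alder reaction of a heterodiene with an alkene.

One change separates the two drawings: the group on C9 is trifluoroacetyl in the trifluoroacetyl member and formyl in the formyl member. Inside that group, C5 carries a trifluoromethyl group in the trifluoroacetyl member and a hydrogen in the formyl member. Note for later: the changed substituent sits on C5, which forms no new bond, and C5 is next to O1, which does.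

Everything else is shared. The heterodiene is the four-atom chain O1, C5, C9, C3: a trifluoromethyl vinyl ketone in the trifluoroacetyl member, acrolein in the formyl member. The alkene in both is ethyl vinyl ether, with the ethoxy group on C2 and C4 as its methylene end.

Two bonds form: C3-C2 and O1-C4. Nothing drawn as a single bond breaks. In the heterodiene, C5-O1 and C3-C9 each drop to a single bond, and C9-C5 rises to a double bond. In the alkene, C2-C4 drops to a single bond.

Both products are dihydropyrans, six-membered rings running C2, C3, C9, C5, O1, C4, with the ethoxy group on C2. C5 keeps its trifluoromethyl group or its hydrogen.

A gap is called only where it is larger than 1.0 kcal/mol; every barrier below is an electronic energy at B3LYP-D3(BJ)/def2-SVP; both media are asked on one set of geometries, optimised in the gas phase; the zero of both barriers is the separated molecules.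

For the trifluoroacetyl member the barrier in the gas phase is 18.2 kcal/mol, for the formyl member it is 25.0 kcal/mol: the two lie 6.8 kcal/mol apart, and the trifluoroacetyl member has the lower barrier.

In a conductor-like polarizable continuum model of toluene one finds a barrier of 18.4 kcal/mol for the trifluoroacetyl member and of 25.7 kcal/mol for the formyl member: the two lie 7.3 kcal/mol apart, and the trifluoroacetyl member has the lower barrier.

Between the gas phase and the conductor-like model of toluene the two barriers move by +0.2 kcal/mol (the trifluoroacetyl member) and +0.7 kcal/mol (the formyl member); the gap between the two, counted as the formyl member's barrier less the trifluoroacetyl member's, changes from +6.8 kcal/mol to +7.3 kcal/mol, by 0.5 kcal/mol.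

Across 110 counted pairs of 138 reactions in this class, the sizes of the moves have these medians: 0.5 kcal/mol for a barrier, 0.2 kcal/mol for a gap; for eight of ten gaps the move is 0.6 kcal/mol or less; counted over the 65 pairs whose gap is called in the gas phase: the same order in the conductor-like model of toluene in 63, the other order in none, too close to call in 2; this pair is one of those counted.

With a further pair of the class in view, take the gap in the gas phase as the estimate of the gap in the conductor-like model of toluene, usually to within 0.6 kcal/mol; a barrier by itself moves by 0.5 kcal/mol in the median, at least twice as far as a gap (0.2 kcal/mol); these numbers leave aside how near the continuum model comes to the truth.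

Worked on this pair: a move of 0.5 kcal/mol, within the 0.6 kcal/mol that eight of ten keep; the order of the two holds, with the trifluoroacetyl member the lower in the gas phase as in the conductor-like model of toluene.

How often such an estimate holds was counted on some computed cases of the class; for further cases it may hold less often.

Outside that comparison, on the same geometries, the more reliable ωB97M-V/def2-TZVP gives gas-phase barriers of 25.8 kcal/mol for the trifluoroacetyl member and 31.7 kcal/mol for the formyl member.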